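What barrier does this step face, and how long are its two changing bonds at the saddle point?

Let us begin with the forecaster, who could see the structures and the bonds that change, but could see no number of the calculation. The step on the page is this one: `C1C([N:3]2CCc3oc(nc3C2)-c2ccccn2)CCCC1.[CH2:4](C=C)[Br:9]>>C=C[CH2:4][N@@+:3]1(C2CCCCC2)CCc2oc(-c3ccccn3)nc2C1.[Br-:9]`. The drawing shows an SN2 attack on an alkyl halide by a tertiary amine.

Read the drawing slowly. The substrate has a six-membered ring fused to an oxazole ring, and the oxazole ring carries a pyridine ring. N3 bears a cyclohexyl group. In the product, N3 carries the allyl group as well, with a formal positive charge, and bromide stands apart as an anion. So N3-C4 forms and C4-Br9 breaks.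

Now follow the forecaster's thinking. The forecaster reasoned that two neutral molecules would become an ion pair. It thought that only the attraction between the ammonium centre and the departing bromide would help. The forecaster thought that the vinyl group beside C4 and bromide as a good leaving group would lower the barrier. The forecaster judged that the groups on N3 would raise it by making the approach to C4 harder. It reasoned that the oxazole ring would slightly weaken N3 as a nucleophile. It guessed one figure for the barrier from that balance. For the transition state, it expected C4-Br9 to be strongly stretched. It expected N3-C4 to be well developed, though kept from shortening further by the groups on N3.

Now we can turn to the calculation. Energies and coordinates stem from OrbMol v2, which is a neural network potential. Counting starts at the isolated molecules, in gas-phase electronic energy, except where stated.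

For this step, the calculation arrives at a barrier of 25.0 kcal/mol. The blind guess of 15.0 kcal/mol for the barrier ended up 10.0 kcal/mol too low. The path was followed from a single initial conformer.

Next, look at the bonds themselves. The charges and the Wiberg bond orders are those of GFN2-xTB. The calculated structure has N3-C4 with a bond order of 0.37 at the saddle point and C4-Br9 with a bond order of 0.42. As for the two partners, the substrate has given up charge at the transition state, and the allyl bromide has taken up charge at the transition state.

That brings us to the lengths you asked about. The carbon-bromine bond appears with C4-Br9 of length 1.96 Å at the path's reactant end and C4-Br9 measuring 2.60 Å in the transition state. The forecast of 2.50 Å for C4-Br9 lay 0.10 Å too short. The nitrogen-carbon bond appears with an N3-C4 length of 1.53 Å in the path's last minimum and N3-C4 measuring 1.97 Å in the transition state. The guess of 2.05 Å for N3-C4 was 0.08 Å too long. The potential approximates ωB97M-V/def2-TZVPD.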